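`C[C:8]1=[CH:1][CH2:6][S:5](=O)(=O)[CH2:3][CH:7]=[C:10]1C=O`

We start with the atoms around sulfur. S5 carries two oxygens and has two methylene neighbours, C6 and C3, in a seven-membered ring. C6 is attached to C1, and C3 is attached to C7. The methyl group stands on C8, which is doubly bonded to C1; the formyl group stands on C10, which is doubly bonded to C7. C8 and C10 are joined by a single bond. Here is the step as we draw it: `C[C:8]1=[CH:1][CH2:6][S:5](=O)(=O)[CH2:3][CH:7]=[C:10]1C=O>>C/[C:8]([CH:1]=[CH2:6])=[C:10](\C=O)[CH:7]=[CH2:3].O=[S:5]=O`. The step drawn here, read from left to right, is a cheletropic loss of sulfur dioxide from a 2,7-dihydrothiepine 1,1-dioxide to a hexa-1,3,5-triene whose middle double bond is cis along the chain. In the triene that forms, the chain runs cis through the middle double bond, so the two other groups on that bond, one of them a methyl group, stand cis to each other; whether the bond is labelled E or Z depends only on the priority ranks of its groups.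

Two bonds break, C6-S5 and C3-S5. In the drawing, C6-C1, C7-C3 and C8-C10 each rise to a double bond, while C1-C8 and C10-C7 each drop to a single bond. So we have some questions for the board. How far have the two carbon-sulfur bonds stretched at the transition state, how far has each changed in order, and where does that point lie between the two ends?

The optimised reactant has C6-S5 measuring 1.85 Å at the reactant end of the path and C3-S5 measuring 1.86 Å. The saddle point shows lengths of 2.51 Å for C6-S5 and 2.33 Å for C3-S5 at the transition state. Bond orders are Wiberg bond orders in the IAO basis and charges are IAO charges, at B3LYP-D3(BJ)/def2-SVP. In those terms, the bond order of C6-S5 at the transition state, 0.19, is smaller than that of C3-S5, 0.28. C6-S5 stands at 74% of its change in bond order at the transition state, and C3-S5 stands at 63% of its change in bond order. The two breaking bonds have made 69% of their change in bond order on average.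

What does S5 itself do as these two bonds stretch? The calculation places 1.91 e on S5 at the reactant end of the path, then 1.46 e on S5 at the transition state. And the carbons of the chain? Among them we find C6-C1 with a bond order of 1.58, C7-C3 with a bond order of 1.50 and C8-C10 with a bond order of 1.37.

Where, then, does the saddle point lie between the two ends? This is a late transition state, and the path runs in one stage.

Now we can ask about the energy. The level is ωB97M-V/def2-TZVP//B3LYP-D3(BJ)/def2-SVP in the gas phase and the energies are given in electronic energy, unless something else is named; a barrier is counted from the reactant at its lowest located minimum. How high is the climb? For this step we have a barrier above the reactant at its lowest located minimum, in electronic energy at ωB97M-V/def2-TZVP//B3LYP-D3(BJ)/def2-SVP in the gas phase that comes to 39.5 kcal/mol. And where does the step end? The calculation closes the step with a reaction energy between the separate, relaxed molecules of the two sides, in electronic energy at ωB97M-V/def2-TZVP//B3LYP-D3(BJ)/def2-SVP in the gas phase that comes to 26.4 kcal/mol.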